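How high is the barrier for this step, `COCCC[S@H+:2][Si-:1](C)C>>COCCC[S:2][SiH:1](C)C`, and how far does the number differ from one level of theory to another?

Let us begin with the bonds: Si1-H2 forms and S2-H2 breaks. Now look at the structures. In `COCCC[SH+:2][Si-:1](C)C`, S2 carries H2, Si1 and the carbon chain that ends in a methoxy group, and it bears a formal positive charge. Si1 carries two methyl groups and bears a formal negative charge. In `COCCC[S:2][SiH:1](C)C` both formal charges are gone, and the former H2 is bonded to Si1. H2 therefore passes between two atoms that stay bonded to each other. As drawn, from left to right, this step is a shift of a hydrogen from sulfur to silicon in the Lewis adduct of a silylene with a single thiol molecule, the second half of the insertion into the S-H bond, computed in the gas phase.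

The saddle point and the minima on both sides were optimised at B3LYP-D3(BJ)/def2-SVP, and each other level is a single point on those geometries. What barrier belongs to the level of the geometries? What does each single point give? And how far does each value stand from the first one?

The setting, unless another is named: electronic energy, B3LYP-D3(BJ)/def2-SVP, the gas phase, with a barrier measured from the reactant at its lowest located minimum. For H2 to pass from S2 to Si1, the calculation gives a barrier that comes to 10.5 kcal/mol above the reactant at its lowest located minimum, in electronic energy at B3LYP-D3(BJ)/def2-SVP in the gas phase. Now take the single points in turn. The one that keeps the functional and changes the basis set yields a barrier that comes to 11.4 kcal/mol above the reactant at its lowest located minimum, in electronic energy at B3LYP-D3(BJ)/6-31G(d)//B3LYP-D3(BJ)/def2-SVP in the gas phase. A different functional on the basis set of the geometries brings a barrier that comes to 11.8 kcal/mol above the reactant at its lowest located minimum, in electronic energy at ωB97X-D/def2-SVP//B3LYP-D3(BJ)/def2-SVP in the gas phase. That functional on a further basis set returns a barrier that comes to 11.7 kcal/mol above the reactant at its lowest located minimum, in electronic energy at ωB97X-D/6-311+G(d,p)//B3LYP-D3(BJ)/def2-SVP in the gas phase. The last single point, with another functional on that basis set, carries a barrier that comes to 12.7 kcal/mol above the reactant at its lowest located minimum, in electronic energy at M06-2X/6-311+G(d,p)//B3LYP-D3(BJ)/def2-SVP in the gas phase.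

Now the reaction energies, taken between the two ends of the path and in the same order. The level of the geometries assigns the step a reaction energy of -52.6 kcal/mol between the reactant and the product, each at its lowest located minimum, in electronic energy at B3LYP-D3(BJ)/def2-SVP in the gas phase. The single point with the changed basis set assigns it a reaction energy of -54.9 kcal/mol between the reactant and the product, each at its lowest located minimum, in electronic energy at B3LYP-D3(BJ)/6-31G(d)//B3LYP-D3(BJ)/def2-SVP in the gas phase. The next one has a reaction energy of -56.6 kcal/mol between the reactant and the product, each at its lowest located minimum, in electronic energy at ωB97X-D/def2-SVP//B3LYP-D3(BJ)/def2-SVP in the gas phase. Its partner on the further basis set has a reaction energy of -56.3 kcal/mol between the reactant and the product, each at its lowest located minimum, in electronic energy at ωB97X-D/6-311+G(d,p)//B3LYP-D3(BJ)/def2-SVP in the gas phase. The last one comes out with a reaction energy of -54.1 kcal/mol between the reactant and the product, each at its lowest located minimum, in electronic energy at M06-2X/6-311+G(d,p)//B3LYP-D3(BJ)/def2-SVP in the gas phase.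

That leaves the distance of each barrier from the one at the level of the geometries, again in the same order. To start, in electronic energy in the gas phase, the change from B3LYP-D3(BJ)/def2-SVP to B3LYP-D3(BJ)/6-31G(d)//B3LYP-D3(BJ)/def2-SVP moves the barrier, counted from the reactant at its lowest located minimum, by 0.9 kcal/mol: the two values count as about the same. Next, in electronic energy in the gas phase, the change from B3LYP-D3(BJ)/def2-SVP to ωB97X-D/def2-SVP//B3LYP-D3(BJ)/def2-SVP raises the barrier, counted from the reactant at its lowest located minimum, by 1.3 kcal/mol. Then, in electronic energy in the gas phase, the change from B3LYP-D3(BJ)/def2-SVP to ωB97X-D/6-311+G(d,p)//B3LYP-D3(BJ)/def2-SVP raises the barrier, counted from the reactant at its lowest located minimum, by 1.2 kcal/mol. Finally, in electronic energy in the gas phase, the change from B3LYP-D3(BJ)/def2-SVP to M06-2X/6-311+G(d,p)//B3LYP-D3(BJ)/def2-SVP raises the barrier, counted from the reactant at its lowest located minimum, by 2.2 kcal/mol.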